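Let us draw what we have on the board: `C[CH:2]([CH3:6])[C@H:8](N)[CH:7]=O`. We read along the chain. C7 is the aldehyde carbon, with its oxygen and one hydrogen. Next to it stands C8, which bears the amino group and one hydrogen. Next to C8 stands C2, the branching carbon of an isopropyl group, with two methyl groups and one hydrogen. In this drawing C6 is one of those methyl carbons. We redraw the same molecule, and use H2 to mean the hydrogen on C2: `C[CH:2](C)[C@H:8](N)[CH:7]=O`.

Two channels open from this reactant, and we write them one under the other. Channel 2 is `C[CH:2]([CH3:6])[C@H:8](N)[CH:7]=O>>C/[CH:2]=[CH:8]/N.O=[CH:7][CH3:6]`. Here C6-C7 forms, C8-C7 breaks, C2-C6 breaks, and C8-C2 rises to a double bond. The products are `C/C=C/N` and `CC=O`. Channel 1 is `C[CH:2](C)[C@H:8](N)[CH:7]=O>>C[C:2](C)=[CH:8]N.O=[CH2:7]`. Here C7-H2 forms, C2-H2 breaks, C8-C7 breaks, and C8-C2 rises to a double bond. The products are `C[C:2](C)=[CH:8]N` and `[CH2:7]=O`. In each channel the reacting atoms form a ring of four atoms at the transition state: C2, C6, C7 and C8 in channel 2, and C2, H2, C7 and C8 in channel 1. The fork lies in the atom that C2 gives up and C7 receives.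

What would one expect from these structures alone? The forecaster reasoned that this one difference should decide the ranking of the barriers. It reasoned that a hydrogen would bridge two carbons at small cost because its spherical valence orbital should overlap both partners at once. A methyl carbon would have to do the same with a directional orbital. The forecaster expected that the transition state of the methyl channel would sit much higher. The forecaster thought that the amino group on C8 and the carbonyl on C7 would act alike in both channels. It judged that the extra methyl group on C2 in channel 1 would add a small advantage. The forecaster expected that channel 1 would have the lower barrier by a clear margin.

The level is B3LYP-D3/TZVP in the gas phase and the energies are given in electronic energy, unless something else is named; a barrier is counted from the reactant as the data set optimised it on its own. The energies are the RGD1 data set's own, at B3LYP-D3/TZVP; the set assigned each saddle point to its reaction with a trained classifier and reports no path followed from any of them at a DFT level; bond orders and charges are ours, at B3LYP-D3(BJ)/def2-SVP on the data set's geometries.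

Concerning the two barriers, the blind forecast that channel 1 would have the lower barrier holds: the barrier in electronic energy at B3LYP-D3/TZVP in the gas phase (above the reactant as the data set optimised it on its own) on channel 2, 85.1 kcal/mol, is higher than that on channel 1, 66.5 kcal/mol. The blind forecast of 12.0 kcal/mol for the gap by which channel 1 would lie below the other, both barriers taken in electronic energy at B3LYP-D3/TZVP in the gas phase (above the reactant as the data set optimised it on its own), came out 6.6 kcal/mol too small. For the two channels on our board, the barrier in electronic energy at B3LYP-D3/TZVP in the gas phase (above the reactant as the data set optimised it on its own) of channel 2 lies 18.6 kcal/mol above that of channel 1. No winner is named among these channels: the data set holds further channels from this reactant that are not told here.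

What sets the two saddle points apart? We look at the bonds in each picture. Charges are IAO charges and bond orders are Wiberg bond orders in the IAO basis, at B3LYP-D3(BJ)/def2-SVP on the data set's geometries. The transition state is central in both channels.

In the ring of channel 1, C2-H2 has made 79% of its change in bond order at the transition state of channel 1, and C7-H2 has made 72% of its change in bond order. On the bond that both channels break, C8-C7 has made 25% of its change in bond order. Set side by side in that one picture, C2-H2 is further along than C8-C7 at the transition state of channel 1, and C7-H2 is further along than C8-C7 at the transition state of channel 1.

Now we move our finger to the other ring. In channel 2, C2-C6 has made 72% of its change in bond order at the transition state of channel 2, and C6-C7 has made 57% of its change in bond order. For the shared bond, C8-C7 has made 25% of its change in bond order. At the transition state of channel 2, C6-C7 is further along than C8-C7, and at the transition state of channel 2, C2-C6 is further along than C8-C7.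

We turn to the charges, atom by atom, with the two channels side by side. The atom between C2 and C7 in each ring carries a charge of 0.07 e on H2 at the transition state of channel 1 and a charge of -0.49 e on C6 at the transition state of channel 2. C7 itself shows a charge of 0.11 e on C7 at the transition state of channel 1 and a charge of 0.21 e on C7 at the transition state of channel 2. On C2 we find a charge of 0.15 e on C2 at the transition state of channel 1 and a charge of 0.04 e on C2 at the transition state of channel 2. C8 shows a charge of -0.06 e on C8 at the transition state of channel 1 and a charge of -0.05 e on C8 at the transition state of channel 2.

One comparison remains on the board, and it concerns the molecules each channel makes. The reaction energy in electronic energy at B3LYP-D3/TZVP in the gas phase (between the molecules of the two sides, each as the data set optimised it on its own) on channel 2, 16.8 kcal/mol, is lower than that on channel 1, 24.2 kcal/mol.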